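`C[C:5](C)=[O+:7][O-:9].C[OH:2]`

Which of C5-O2, O9-H2 and O2-H2 have to be made, and which broken, in `C[C:5](C)=[O+:7][O-:9].C[OH:2]>>C[C:5](C)([O:7][OH:9])[O:2]C`?

As drawn, from left to right, this step is an addition of the O-H bond of a single water or alcohol molecule across a carbonyl oxide, computed in the gas phase.

C5-O2 and O9-H2 are new on the product side, and O2-H2 is gone: H2 passes from O2 to O9. C5-O7 drops to a single bond.

What are the two molecules on the left? `C[C:5](C)=[O+:7][O-:9]` is the carbonyl oxide: C5 bears two methyl groups and is double-bonded to O7, which has a formal positive charge and is bonded to O9, which has a formal negative charge. `C[OH:2]` is methanol, with a methyl group and H2 on O2.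

What stands on the right? `C[O:2][C:5](C)(C)[O:7][OH:9]` is a single molecule with no formal charge. C5 has four single bonds, and beside its methyl groups it carries a methoxy group through O2 and a hydroperoxy group through O7, with O7 bonded to O9 and O9 to the former H2.

The energies are electronic, in the gas phase; by reaction energy is meant the difference between the separate, relaxed molecules of the two sides; both levels are run on one set of geometries, from B3LYP-D3(BJ)/def2-SVP. This step's reaction energy reads -43.7 kcal/mol at B3LYP-D3(BJ)/def2-SVP and -36.2 kcal/mol at B3LYP-D3(BJ)/def2-TZVP; the shift is +7.5 kcal/mol. In this class, with 95 steps counted, the shift has its median at +8.8 kcal/mol; +6.6 kcal/mol to +10.3 kcal/mol holds eight of ten; this step, one of those counted, lies inside that span. Given a further step of the class, its reaction energy at B3LYP-D3(BJ)/def2-SVP plus 8.8 kcal/mol stands for the one at B3LYP-D3(BJ)/def2-TZVP; the margin is 2.2 kcal/mol (how far the span above reaches from its median); the margin is on the shift between the two levels alone, not on how accurate either level is. Applied to this step, the rule turns -43.7 kcal/mol into -34.9 kcal/mol (plus 8.8 kcal/mol); the calculation at B3LYP-D3(BJ)/def2-TZVP has -36.2 kcal/mol, a gap of 1.3 kcal/mol, inside the margin.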